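`C[Si](C)(C)[N:7]=[N+:1]=[N-:8].C[C:9](C)=[CH2:6]>>C[Si](C)(C)[N:7]1[N:1]=[N:8][C:9](C)(C)[CH2:6]1`

`C[Si](C)(C)[N:7]=[N+:1]=[N-:8].CC(=O)[C:9](C)=[CH2:6]>>CC(=O)[C@@:9]1(C)[N:8]=[N:1][N:7]([Si](C)(C)C)[CH2:6]1`

As drawn, from left to right, either reaction is a 1,3-dipolar cycloaddition of an azide to an alkene.

In both reactions the azide stays the same: trimethylsilyl azide, a silicon atom with three methyl groups, bound to the nitrogen chain N7, N1, N8, with the formal plus charge on N1 and the formal minus charge on N8. The alkene also shares its core in both: a double bond C6-C9, with C6 a methylene end and C9 carrying one methyl group common to both members. In the methyl member and the acetyl member alike, two bonds form, N7-C6 and N8-C9. No bond breaks as drawn. N7-N1 drops to a single bond, and C6-C9 drops to a single bond. The one group that changes is the second substituent on C9. In the methyl member it is a methyl group, and the alkene is isobutene. In the acetyl member it is an acetyl group, bound through its carbonyl carbon, and the alkene is also a ketone. This group sits directly on C9, a reacting atom that takes on the new bond to N8. Each product is a triazoline, a ring of five atoms, N7, N1, N8, C9 and C6, with a double bond between N1 and N8 and the trimethylsilyl group on N7. The methyl member's product carries two methyl groups on C9. The acetyl member's product carries a methyl and an acetyl group there, and C9 is a stereocentre, drawn as one mirror form.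

For either member a barrier is the height above the separated molecules; electronic energy and the gas phase hold for every barrier here; two barriers that lie 1.0 kcal/mol or less apart count as too close to call; each structure is the one optimised at B3LYP-D3(BJ)/def2-SVP, whatever the level of its energy.

The barriers at B3LYP-D3(BJ)/def2-SVP are 18.9 kcal/mol for the methyl member and 12.9 kcal/mol for the acetyl member; the gap is 6.0 kcal/mol, and the lower barrier is the acetyl member's.

The methyl member's barrier stands at 23.0 kcal/mol and the acetyl member's at 18.1 kcal/mol at B3LYP-D3(BJ)/def2-TZVP: the two lie 4.9 kcal/mol apart, and the acetyl member has the lower barrier.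

Set against B3LYP-D3(BJ)/def2-SVP, B3LYP-D3(BJ)/def2-TZVP moves the methyl member's barrier by +4.1 kcal/mol and the acetyl member's by +5.2 kcal/mol; with its sign, as the acetyl member's barrier less the methyl member's, the gap reads -6.0 kcal/mol and then -4.9 kcal/mol: a move of 1.1 kcal/mol.

For the 490 pairs counted in this class, which 505 reactions make up, barriers move by 4.1 kcal/mol in the median, gaps by 0.5 kcal/mol, each taken without its sign; in eight of ten pairs the gap moves by 1.0 kcal/mol at most; counted over the 278 pairs whose gap is called at B3LYP-D3(BJ)/def2-SVP: the same order at B3LYP-D3(BJ)/def2-TZVP in 234, the other order in none, too close to call in 44; this pair is among those counted.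

For a further pair of this class, the gap at B3LYP-D3(BJ)/def2-TZVP is usually found within 1.0 kcal/mol of the gap at B3LYP-D3(BJ)/def2-SVP; the barriers themselves move at least twice as far: 4.1 kcal/mol in the median against 0.5 kcal/mol; what is counted is how the change of level carries through a pair, not the error of either level.

Here the gap moves by 1.1 kcal/mol and so lies beyond the 1.0 kcal/mol that eight of ten keep; the order of the two holds, with the acetyl member the lower at B3LYP-D3(BJ)/def2-SVP as at B3LYP-D3(BJ)/def2-TZVP.

How often such an estimate holds was counted on some computed cases of the class; for further cases it may hold less often.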